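The forecaster could look at the two molecules and at the bonds that change, and at no number of the calculation. The reaction as drawn is `Cl[C:9]([CH:2]=[CH2:1])=[CH2:8].C/[N:4]=[CH:6]/c1ccncc1>>C[N:4]1[CH2:1][CH:2]=[C:9](Cl)[CH2:8][C@H:6]1c1ccncc1`. As drawn, from left to right, this step is a hetero-Diels-Alder reaction of a diene with a heterodienophile. Partner A is `[CH2:1]=[CH:2][C:9](=[CH2:8])Cl`, which bears C1, C2, C8 and C9, and partner B is `C/[N:4]=[CH:6]/c1ccncc1`, which bears N4 and C6.

C9 of partner A carries the chlorine. N4 of partner B carries a methyl group, and C6 carries a pyridine ring. Two bonds form, C8-C6 and C1-N4, and they close a six-membered ring that holds N4. On the way C9-C2 rises to a double bond, while C8-C9 and C2-C1 each drop to a single bond, and C6-N4 drops to a single bond too.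

The forecaster reasoned that a methyl group on nitrogen gives the imine no activation, so it should be a poor dienophile. It reasoned that the pyridine ring should draw a little density away and make C6 the electrophilic end of the imine. The nitrogen lone pair should make N4 a comparatively poor partner for the diene terminus. The forecaster pictured the diene attacking C6, and it expected C8-C6 to be well ahead of C1-N4 at the transition state. C1-N4 would stay the longer of the two. The forecaster argued that neither partner carries strong activation. It reasoned that the imine would lose its carbon-nitrogen pi bond and that the diene would lose its conjugation. Both losses should push the barrier up. The forecaster expected the transition state to sit near the midpoint of the path.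

Now the calculation. The optimised saddle point has a single imaginary frequency of 480i cm-1. The path has a single stage.

Start with the carbon-carbon bond. The structure has C8-C6 at 2.67 Å at the transition state. The forecast of 2.15 Å for C8-C6 proved 0.52 Å too short. The carbon-nitrogen bond comes next. Here the geometry has C1-N4 at 1.86 Å. The forecast of 2.45 Å for C1-N4 proved 0.59 Å too long. For scale, the path closes with C8-C6 at 1.54 Å at the product end of the path and C1-N4 at 1.46 Å.

Distances tell one thing, bond orders another. By bond order is meant the Wiberg bond order in the IAO basis, by charge the IAO charge, at B3LYP-D3(BJ)/def2-SVP. The forming bonds show C8-C6 with a bond order of 0.19 at the transition state and C1-N4 with a bond order of 0.53. Around them, the bonds of partner A show C9-C2 with a bond order of 1.31, C8-C9 with a bond order of 1.60 and C2-C1 with a bond order of 1.36. Partner B's own bond shows C6-N4 with a bond order of 1.54. Of the stretching of the two forming bonds in the imaginary mode, C1-N4 makes up 91%. Put as progress, C8-C6 has made 19% of its change in bond order at the transition state, and C1-N4 has made 53% of its change in bond order. The two forming bonds have made 36% of their change in bond order on average. The blind forecast that the transition state would be central does not hold: this is an early transition state.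

The orbitals of the two partners come next. Partner A has the HOMO of partner A at -6.7 eV at B3LYP-D3(BJ)/def2-SVP and the LUMO of partner A at -1.3 eV at B3LYP-D3(BJ)/def2-SVP. Partner B has the HOMO of partner B at -7.0 eV at B3LYP-D3(BJ)/def2-SVP and the LUMO of partner B at -1.8 eV at B3LYP-D3(BJ)/def2-SVP. The gap from the HOMO of partner A to the LUMO of partner B at B3LYP-D3(BJ)/def2-SVP, 4.9 eV, is smaller than the gap from the HOMO of partner B to the LUMO of partner A at B3LYP-D3(BJ)/def2-SVP, 5.7 eV. Charge crosses between them: partner B has given up 0.04 e of charge at the transition state, and partner A has taken up 0.04 e of charge at the transition state.

What remains is the energy. Unless something else is named, an energy here is an electronic energy at ωB97M-V/def2-TZVP on geometries from B3LYP-D3(BJ)/def2-SVP in the gas phase and a barrier is counted from the separated molecules. Over the whole step the calculation arrives at a reaction energy that comes to -33.0 kcal/mol in electronic energy between the separate, relaxed molecules of the two sides at ωB97M-V/def2-TZVP//B3LYP-D3(BJ)/def2-SVP in the gas phase.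

Now the surroundings of the molecules. At B3LYP-D3(BJ)/def2-SVP, in electronic energy, the SMD (solvation model based on density) continuum model of acetonitrile in place of the gas phase moves the barrier, counted from the separated molecules, by 0.1 kcal/mol: the two values count as about the same. At B3LYP-D3(BJ)/def2-SVP, in electronic energy, the SMD (solvation model based on density) continuum model of toluene in place of the gas phase moves the barrier, counted from the separated molecules, by 0.1 kcal/mol: the two values count as about the same.

That leaves the height of the climb itself. The barrier in electronic energy above the separated molecules in the gas phase, always with the saddle point and the minima on both sides as optimised at B3LYP-D3(BJ)/def2-SVP, comes to 14.2 kcal/mol at B3LYP-D3(BJ)/def2-SVP, 14.1 kcal/mol at B3LYP-D3(BJ)/6-31G(d), 17.0 kcal/mol at M06-2X/6-31G(d), 12.3 kcal/mol at PBE0-D3(BJ)/def2-SVP and 20.9 kcal/mol at ωB97M-V/def2-TZVP. The blind forecast of 27.0 kcal/mol for the barrier in electronic energy above the separated molecules at ωB97M-V/def2-TZVP//B3LYP-D3(BJ)/def2-SVP in the gas phase proved 6.1 kcal/mol too high.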